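In `CC(C)(C)[C+]([CH:5]=[CH2:8])[C:9](C)=[CH2:2]>>CC(C)(C)C1=[C:9](C)[CH2:2][CH2:8][CH+:5]1`, a tert-butyl group sits on the carbon that bears the formal positive charge in the reactant, and that carbon stands directly next to C5 and C9. C9 carries a methyl group, C5 carries one hydrogen, and the two ends of the chain, C8 and C2, are methylene carbons with no substituent. As drawn, from left to right, this step is a 4 pi electrocyclic ring closure of a pentadienyl cation.

The reactant `[CH2:8]=[CH:5][C+]([C:9](=[CH2:2])C)C(C)(C)C` is a cation with an open chain of five carbons, which runs C8, C5, the charged carbon, C9 and C2. Two double bonds flank the charged carbon: C8-C5 on one side and C9-C2 on the other. The tert-butyl group branches from the middle atom of this chain, and the methyl group branches from the fourth atom counted from C8. Reading across the arrow, C8 and C2 become joined, and C8-C2 forms as the one new bond of the step. C8-C5 drops to a single bond, and C9-C2 drops to a single bond. No bond breaks, no group migrates, and each carbon keeps the hydrogens it has in the reactant.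

The product `C[C:9]1=C(C(C)(C)C)[CH+:5][CH2:8][CH2:2]1` is a cation with a five-membered carbocycle. Its ring runs from C8 to C2, on to C9, then to the carbon with the tert-butyl group, then to C5 and back to C8. The reactant is drawn with two double bonds and the product with one. That one double bond stands in the ring between C9 and the carbon with the tert-butyl group, so the methyl group and the tert-butyl group sit on its two ends. The formal positive charge is drawn on C5 in the product, and C5 still carries its one hydrogen. C2 and C8 are now neighbouring ring methylene carbons, and C8 is also bonded to C5. The tert-butyl group thus stands next to the charged ring carbon, and the methyl group stands next to C2.

At B3LYP-D3(BJ)/def2-SVP in the gas phase: electronic energies, counted from the minimum at the reactant end of the path; a bond's progress is the share made of its change in Wiberg bond order between the path's two ends. The barrier comes to 3.6 kcal/mol, the reaction energy to -30.6 kcal/mol. The saddle point in numbers: C8-C2 2.34 Å (bond order 0.31). 24%: so far the forming bond has come at the saddle point; over 55 steps of the class, computed alike, the median is 29%, and the middle eight tenths run from 20% to 44%: this step lies inside that span. Halved at the median of their reaction energies, -19.9 kcal/mol, these steps show a median of 26% at the saddle points of the more downhill half and of 40% in the other half: in this class the bonds have come less far at the saddle points of the more downhill steps; this step is of the more downhill half. Its class beside two others computed alike, in the order of their median reaction energies; each gives that median and the median of how far the bonds have come at the saddle points: 151 steps of the kind a 1,3-dipolar cycloaddition of a nitrile imine to an alkyne: -107.7 kcal/mol, 15%; this step's own class, 55 steps: -19.9 kcal/mol, 29%; 382 steps of the kind a cheletropic loss of carbon monoxide from a cyclic ketone to a diene: +28.9 kcal/mol, 58%. Eight of ten or more of the steps of this step's class keep within 15 points of its median; allow for as much on a next step of the class; less far the more downhill that next step is.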